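The structures as drawn, `Fc1ccc([N:9]=[N+:1]=[N-:3])cc1.CO/[CH:4]=[CH:5]/C#N>>CO[C@H:4]1[N:3]=[N:1][N:9](c2ccc(F)cc2)[C@@H:5]1C#N`, put a substituent on three of the reacting atoms. Partner A is `[N-:3]=[N+:1]=[N:9]c1ccc(F)cc1`, which bears N1, N3 and N9, and partner B is `CO/[CH:4]=[CH:5]/C#N`, which bears C4 and C5. N9 carries the phenyl ring with its fluorine, C4 carries the methoxy group and C5 carries the cyano group; N3 stands at the open end of the chain of three nitrogens, with N1 between N3 and N9. The step drawn here, read from left to right, is a 1,3-dipolar cycloaddition of an azide to an alkene. The product holds a five-membered ring of C4, N3, N1, N9 and C5, in which N9 is bonded to C5 and N3 to C4. Two bonds form, N9-C5 and N3-C4, and the drawing shows none breaking. Between the two drawings, C5-C4 drops to a single bond, and N9-N1 drops to a single bond as well.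

The drawing leaves several matters open. Do the bonds change in one stretch of the path or in separate stages? How long are the new bonds at the saddle point? Which partner gives electrons, and what does it cost to bend each partner into shape? How high is the barrier, and where does the step end?

Along the computed path, along the path the bonds change in one stage. The optimised saddle point, where the reacting atoms form a ring of five atoms, has lengths of 2.11 Å for N9-C5 and 2.03 Å for N3-C4 at the transition state. The product has N9-C5 measuring 1.46 Å at the product end of the path and N3-C4 measuring 1.48 Å. Charges are IAO charges and bond orders are Wiberg bond orders in the IAO basis, at B3LYP-D3(BJ)/def2-SVP. On that basis, how far have the new bonds come at the saddle point? N9-C5 stands at 35% of its change in bond order at the transition state, and N3-C4 stands at 44% of its change in bond order. The two forming bonds have made 40% of their change in bond order on average, and the calculation assigns a synchronicity of 0.89 at the transition state. The transition state is early. Among the bonds that the partners bring along, the saddle point shows a bond order of 1.34 for C5-C4 at the transition state, a bond order of 1.40 for N9-N1 and a bond order of 2.02 for N3-N1.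

Now the electrons: which way has charge moved between the partners? Partner B has given up 0.05 e of charge at the transition state, and partner A has taken up 0.05 e of charge at the transition state.

How high does the path climb to reach this structure? Unless something else is named, an energy here is an electronic energy at ωB97M-V/def2-TZVP on geometries from B3LYP-D3(BJ)/def2-SVP in the gas phase and a barrier is counted from the complex of the two partners. The calculation arrives at a barrier that comes to 29.3 kcal/mol above the complex of the two partners, in electronic energy at ωB97M-V/def2-TZVP//B3LYP-D3(BJ)/def2-SVP in the gas phase. What does bending each partner cost? The electronic distortion energy of partner A at B3LYP-D3(BJ)/def2-SVP in the gas phase, 26.3 kcal/mol, is larger than that of partner B, 12.9 kcal/mol. Set against this stands an electronic interaction energy of -19.6 kcal/mol between the two distorted partners at the transition state at B3LYP-D3(BJ)/def2-SVP in the gas phase. The 26.3 kcal/mol of electronic energy to distort partner A, the 12.9 kcal/mol of electronic energy to distort partner B and the electronic interaction energy of -19.6 kcal/mol between them add up to the barrier of 19.6 kcal/mol in electronic energy above the separated molecules at B3LYP-D3(BJ)/def2-SVP in the gas phase. Where does the step end? The path finishes with a reaction energy that comes to -16.9 kcal/mol between the minima at the two ends of the path, in electronic energy at ωB97M-V/def2-TZVP//B3LYP-D3(BJ)/def2-SVP in the gas phase.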